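The question is what each molecule in the step `CC(=O)/[CH:8]=[CH:6]/[CH2:1][O:4][C:3](C)=[CH2:9]>>CC(=O)[C@@H:8]([CH2:9][C:3](C)=[O:4])[CH:6]=[CH2:1]` is made of and which bonds change between which atoms. C8 carries an acetyl group and one hydrogen, and it is joined by a double bond, drawn trans, to C6, which carries one hydrogen. C6 is bonded to the methylene carbon C1, and C1 is bonded to the ether oxygen O4. On the other side of O4 stands C3, which carries a methyl group and is joined by a double bond to C9, a terminal methylene carbon with two hydrogens. The reactant has no ring, and its reacting atoms form an open chain in the order C9, C3, O4, C1, C6, C8. As drawn, from left to right, this step is a Claisen-type [3,3]-sigmatropic rearrangement of an allyl vinyl or allyl aryl ether, sulfide or amine. The two ends of that chain are the atoms that become joined: C9-C8 forms, a new carbon-carbon bond. O4-C1 breaks. C3-O4 rises to a double bond, and C9-C3 drops to a single bond. C1-C6 rises to a double bond, and C6-C8 drops to a single bond. At the saddle point the calculation finds C1, C6, C8, C9, C3 and O4 in a ring of six atoms with a chair shape. In the product, C3 bears the new ketone oxygen O4 and its methyl group, and C9 is a methylene link between C3 and C8. C8 is a stereocentre, drawn with one configuration, and bears the acetyl group, one hydrogen, C9 and C6. C6 and C1 make up a terminal vinyl group on C8. Electronic energies in the gas phase, barriers from the reactant at its lowest located minimum; both levels on geometries from B3LYP-D3(BJ)/def2-SVP. The barrier of this step: 34.4 kcal/mol at M06-2X/def2-TZVP; 33.2 kcal/mol at ωB97M-V/def2-TZVP; the move, -1.2 kcal/mol. Over 2,091 steps of the class, computed alike, that change has a median of -1.1 kcal/mol; its middle eight tenths run from -1.6 kcal/mol to -0.2 kcal/mol: this step lies inside that span. The barrier at M06-2X/def2-TZVP with the class's median added came within 0.9 kcal/mol of the barrier at ωB97M-V/def2-TZVP in eight of ten or more of these steps: allow for as much on a next step of the class. This step's own sum, 33.3 kcal/mol, misses its barrier at ωB97M-V/def2-TZVP by 0.1 kcal/mol: within the allowance.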